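In `CC(=O)[c:9]1[n:7][n:11][cH:3][n:10][n:1]1.[CH:5]#[CH:8]>>CC(=O)[C@:9]12[N:7]=[N:11][C@H:3]([N:10]=[N:1]1)[CH:8]=[CH:5]2` two bonds have to be made, C9-C5 and C3-C8, and the drawing shows none that breaks outright.

As drawn, from left to right, this step is a Diels-Alder reaction of an azine with an alkyne.

The ring of `CC(=O)[c:9]1[n:7][n:11][cH:3][n:10][n:1]1` runs C9, N7, N11, C3, N10, N1, with the acetyl group on C9 and a hydrogen on C3. The two carbons of `[CH:5]#[CH:8]`, C5 and C8, bridge C9 and C3. Inside the ring, C9-N1, C9-N7, N10-C3 and N11-C3 each drop to a single bond, and N1-N10 and N7-N11 each rise to a double bond. C5-C8 goes from the triple bond of `C#C` to the double bond of `CC(=O)[C@]12C=C[C@H](N=N1)N=N2`.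

How high is the barrier to this change, and what energy separates the two sides? The saddle point and the minima on both sides were optimised at B3LYP-D3(BJ)/def2-SVP, and every other level here is a single point on those structures. What follows is electronic energy at B3LYP-D3(BJ)/def2-SVP in the gas phase, with each barrier counted from the separated molecules, wherever nothing else is named. On these structures the calculation finds a barrier that comes to 10.4 kcal/mol above the separated molecules, in electronic energy at B3LYP-D3(BJ)/def2-SVP in the gas phase. The step as a whole comes to a reaction energy of -45.9 kcal/mol between the separate, relaxed molecules of the two sides, in electronic energy at B3LYP-D3(BJ)/def2-SVP in the gas phase.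

What happens when the basis set alone is changed, with B3LYP-D3(BJ)/6-31G(d)? On those geometries the calculation gives a barrier that comes to 8.9 kcal/mol above the separated molecules, in electronic energy at B3LYP-D3(BJ)/6-31G(d)//B3LYP-D3(BJ)/def2-SVP in the gas phase. For the two sides it gives a reaction energy of -48.9 kcal/mol between the separate, relaxed molecules of the two sides, in electronic energy at B3LYP-D3(BJ)/6-31G(d)//B3LYP-D3(BJ)/def2-SVP in the gas phase. Going from B3LYP-D3(BJ)/def2-SVP to B3LYP-D3(BJ)/6-31G(d)//B3LYP-D3(BJ)/def2-SVP, in electronic energy in the gas phase, lowers the barrier, counted from the separated molecules, by 1.5 kcal/mol.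

And with PBE0-D3(BJ)/def2-TZVP, a different name altogether? Here the same geometries give a barrier that comes to 9.2 kcal/mol above the separated molecules, in electronic energy at PBE0-D3(BJ)/def2-TZVP//B3LYP-D3(BJ)/def2-SVP in the gas phase. The two sides are separated by a reaction energy of -51.9 kcal/mol between the separate, relaxed molecules of the two sides, in electronic energy at PBE0-D3(BJ)/def2-TZVP//B3LYP-D3(BJ)/def2-SVP in the gas phase. Going from B3LYP-D3(BJ)/def2-SVP to PBE0-D3(BJ)/def2-TZVP//B3LYP-D3(BJ)/def2-SVP, in electronic energy in the gas phase, lowers the barrier, counted from the separated molecules, by 1.2 kcal/mol.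

What does ωB97M-V/def2-TZVP make of the same structures? The calculation arrives at a barrier that comes to 14.6 kcal/mol above the separated molecules, in electronic energy at ωB97M-V/def2-TZVP//B3LYP-D3(BJ)/def2-SVP in the gas phase. The step as a whole comes to a reaction energy of -44.7 kcal/mol between the separate, relaxed molecules of the two sides, in electronic energy at ωB97M-V/def2-TZVP//B3LYP-D3(BJ)/def2-SVP in the gas phase. Going from B3LYP-D3(BJ)/def2-SVP to ωB97M-V/def2-TZVP//B3LYP-D3(BJ)/def2-SVP, in electronic energy in the gas phase, raises the barrier, counted from the separated molecules, by 4.2 kcal/mol.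

Two levels remain that differ in basis set alone. What does ωB97X-D/6-311+G(d,p) give? On the same geometries it yields a barrier that comes to 15.5 kcal/mol above the separated molecules, in electronic energy at ωB97X-D/6-311+G(d,p)//B3LYP-D3(BJ)/def2-SVP in the gas phase. Between the two sides it yields a reaction energy of -44.8 kcal/mol between the separate, relaxed molecules of the two sides, in electronic energy at ωB97X-D/6-311+G(d,p)//B3LYP-D3(BJ)/def2-SVP in the gas phase. Going from B3LYP-D3(BJ)/def2-SVP to ωB97X-D/6-311+G(d,p)//B3LYP-D3(BJ)/def2-SVP, in electronic energy in the gas phase, raises the barrier, counted from the separated molecules, by 5.1 kcal/mol.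

And ωB97X-D/def2-TZVP? Those geometries now yield a barrier that comes to 16.8 kcal/mol above the separated molecules, in electronic energy at ωB97X-D/def2-TZVP//B3LYP-D3(BJ)/def2-SVP in the gas phase. For the two sides the result is a reaction energy of -43.4 kcal/mol between the separate, relaxed molecules of the two sides, in electronic energy at ωB97X-D/def2-TZVP//B3LYP-D3(BJ)/def2-SVP in the gas phase. Going from B3LYP-D3(BJ)/def2-SVP to ωB97X-D/def2-TZVP//B3LYP-D3(BJ)/def2-SVP, in electronic energy in the gas phase, raises the barrier, counted from the separated molecules, by 6.4 kcal/mol.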